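Student: Can you walk me through this step, `O=C1C(c2cc(CC=C(C)C)c(O)[c:8]c2OC[CH:4]=[CH2:7])=C(/C(=C/c2cc3c(cc2)O[C@@H](C(C)(C)O)C3)O1)O>>OC1/C(=C/c2cc3c(cc2)O[C@H](C3)C(O)(C)C)OC(C=1c1c2[c:8](c(c(CC=C(C)C)c1)O)[C@H:4]([CH2:7])CO2)=O`?

Tutor: How far apart are C4 and C8 in the transition state, and how high is the barrier to reaching it? Let us read the drawing patiently. The drawing shows a closure of a five-membered ring by an aryl radical at an allyl group. In the reactant, C8 is the ring carbon that carries the unpaired electron. On one side it has the carbon bearing the hydroxyl group; on the other, the carbon bearing the allyl ether oxygen. From that oxygen the chain runs through a methylene to C4 and then to the terminal C7, and these last two share a double bond. The new bond C4-C8 forms at the inner alkene carbon. C7-C4 becomes single, and C7 becomes a methylene carrying the unpaired electron. No bond breaks as drawn. The new ring in the product has five members: two carbons of the benzene ring, the oxygen, the methylene and one former alkene carbon.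

What do the lengths say? The optimised reactant has C7-C4 at 1.32 Å at the reactant end of the path. At the transition state, the calculation returns a C4-C8 length of 2.36 Å at the saddle, alongside C7-C4 measuring 1.34 Å at the saddle point. The product shows a C4-C8 separation of 1.52 Å at the product end of the path, with C7-C4 of length 1.49 Å at the path's product end.

Now for the energies. The neural network potential OrbMol v2 yielded both energies and geometries. For these numbers, barriers count from the minimum at the start of the path, in gas-phase electronic energy. How high is the climb? The ring closure has a barrier of 3.5 kcal/mol. And where does the step finish? The computation shows a reaction energy that comes to -36.9 kcal/mol between the two end minima. A single starting conformer lies behind the barrier. The potential stands in for ωB97M-V/def2-TZVPD.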